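`C/[C:6](=[N:4]/O)[C:2](=O)[CH:3](C)[CH3:8]`

Begin with the ring that the reacting atoms form at the saddle point, six atoms in all, H8, N4, C6, C2, C3 and C8, and you read them off this reaction: `C/[C:6](=[N:4]/O)[C:2](=O)[CH:3](C)[CH3:8]>>C[CH:3]=[CH2:8].C[C:6]([NH:4]O)=[C:2]=O`. The steps of one class all share one pattern of changing bonds between the same elements; in this step a hydrogen-nitrogen bond forms, a carbon-carbon bond breaks, a carbon-hydrogen bond breaks, two carbon-carbon single bonds become double bonds and a carbon-nitrogen double bond becomes a single bond; the members are steps that start from one molecule, taken from a public data set and computed anew. The sorting looks at the changing bonds and at which of them share an atom, at nothing beyond in the molecule; the members hold up to 9 non-hydrogen atoms. What do you have at the start? The reactant `C/[C:6](=[N:4]/O)[C:2](=O)[CH:3](C)[CH3:8]` is one open-chain molecule, a ketone whose carbonyl carbon C2 is bonded to two further carbons. On one side stands C6, which carries a methyl group and a double bond to N4, and N4 bears a hydroxyl group. On the other side stands C3, which carries one hydrogen, a methyl group and C8; you will see that C8 is itself a methyl carbon, and H8 is one of its three hydrogens. Which bonds change? C8-H8 breaks and N4-H8 forms. C3-C2 breaks, and that cut gives two molecules. C3-C8 rises to a double bond, C2-C6 rises to a double bond, and C6-N4 drops to a single bond. What do you get? Propene, `[CH2:8]=[CH:3]C`, and the ketene `C[C:6](=[C:2]=O)[NH:4]O`, in which C2 is bonded to its oxygen and C6, and N4 now bears the former H8 and the hydroxyl group. The two barriers are taken from the minimum at the reactant end of the path; one level serves throughout, B3LYP-D3(BJ)/def2-SVP in the gas phase, for geometries and harmonic frequencies too; in this class one molecule passes through the saddle point. Vibrations keep half a quantum each even at absolute zero: the zero-point energy; its change on the way to the saddle point goes into the barrier. -4.8 kcal/mol: that is the correction of this step, whose barrier is 65.1 kcal/mol in electronic energy and 60.3 kcal/mol with zero-point energy. 33 steps of the class are counted: their median correction is -4.7 kcal/mol, and four of five run from -5.4 kcal/mol to -3.7 kcal/mol; this step's correction lies inside that range. An estimate for a further step of the class: its electronic barrier with 4.7 kcal/mol taken off, give or take 1.0 kcal/mol; at least four counted steps in five bear that out. What the median correction gives here, 60.4 kcal/mol, misses the computed 60.3 kcal/mol by 0.1 kcal/mol: inside the margin.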